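Let us start with what the forecaster could see, and what not. It could see the two drawn reactants, the two drawn products, the list of bonds that change, and the name of the method and the medium. It could see no energy, no length and no bond order from the calculation. You are in the same position for a moment, so look at the structures with me: `O=[C:3](C(F)(F)F)[O-:5].C=C[CH2:2][F:6]>>C=C[CH2:2][O:5][C:3](=O)C(F)(F)F.[F-:6]`.

What is on the page? An anion with a carboxylate group that carries a trifluoromethyl group, and a neutral molecule in which a methylene carbon sits between a vinyl group and a fluorine atom. To give them names, partner A is `O=[C:3]([O-:5])C(F)(F)F`, which bears C3 and O5, and partner B is `C=C[CH2:2][F:6]`, which bears C2 and F6. The products are an ester and a free fluoride ion. O5-C2 forms and C2-F6 breaks, both at the same carbon.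

Now the reasoning from the structures alone. The forecaster pictured O5 coming in at C2 from the side opposite the fluorine. The forecaster reasoned that the trifluoromethyl group would pull density out of the carboxylate and spread the negative charge over both oxygens, so that O5 should be a poor donor, though it mistook the cause of that spreading, which is the carboxylate's own resonance. It thought that fluoride should leave reluctantly, since the forecaster judged the carbon-fluorine bond to be strong. The forecaster argued that the neighbouring double bond could help by spreading positive charge on C2. From these points the forecaster concluded that the climb from the ion-molecule complex would be steep. What about the look of the saddle point? The forecaster assumed that the product side would be no better than marginally favourable, so it expected a late transition state. On the lengths, the forecaster expected the breaking bond to be stretched and the forming bond to be the shorter of the two.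

That is the forecast; now to the calculation, one question at a time. How does the path run? Here the path runs in one stage, and the saddle point on it carries a single imaginary frequency of 428i cm-1. Is the attack from the back, in a line? The optimised structure has an angle O5-C2-F6 of 167° at the transition state.

Where does the incoming oxygen stand? The computed saddle point shows an O5-C2 distance of 1.96 Å at the transition state. On this forming bond, the forecast of 1.88 Å for O5-C2 was 0.08 Å too short, which counts as a hit. And the fluorine? You find a C2-F6 distance of 2.08 Å, to be set beside a C2-F6 distance of 1.42 Å at the reactant end of the path. The blind forecast of 1.98 Å for C2-F6 at the transition state was 0.10 Å too short, which counts as a hit.

Lengths are one measure; bond orders are another. A word on definitions: the bond orders are of Wiberg's kind, in the IAO basis and the charges are IAO charges, at B3LYP-D3(BJ)/ma-def2-SVP (with p functions on hydrogen). By that measure O5-C2 stands at 45% of its change in bond order at the transition state, and C2-F6 stands at 72% of its change in bond order. Next, on average the two forming and breaking bonds stand at 59% of their change in bond order. As to where the saddle point lies along the path, the blind forecast that the transition state would be late does not hold: the transition state is central.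

What does each partner pay to reach that shape? Before any energy you need the convention: energies are given in free energy (low modes after Grimme, 1 atm) at ωB97M-V/def2-TZVP//B3LYP-D3(BJ)/ma-def2-SVP (with p functions on hydrogen) in a conductor-like polarizable continuum model of acetonitrile, unless something else is named, and a barrier is counted from the complex of the two partners; the geometries were optimised in that medium too. Splitting the electronic barrier into its parts, the 0.8 kcal/mol of electronic energy to distort partner A, the 36.5 kcal/mol of electronic energy to distort partner B and the electronic interaction energy of -12.0 kcal/mol between them add up to the barrier of 25.3 kcal/mol in electronic energy above the separated molecules at B3LYP-D3(BJ)/ma-def2-SVP (with p functions on hydrogen) in a conductor-like polarizable continuum model of acetonitrile.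

How do the two ends of the path compare? The calculation finds a reaction energy of 19.6 kcal/mol in free energy (low modes after Grimme, 1 atm) between the minima at the two ends of the path at ωB97M-V/def2-TZVP//B3LYP-D3(BJ)/ma-def2-SVP (with p functions on hydrogen) in a conductor-like polarizable continuum model of acetonitrile.

How high is the climb itself? The computed profile has a barrier in free energy (low modes after Grimme, 1 atm) above the complex of the two partners at ωB97M-V/def2-TZVP//B3LYP-D3(BJ)/ma-def2-SVP (with p functions on hydrogen) in a conductor-like polarizable continuum model of acetonitrile that comes to 34.5 kcal/mol. For that height, the blind forecast of 33.0 kcal/mol for the barrier in free energy (low modes after Grimme, 1 atm) above the complex of the two partners at ωB97M-V/def2-TZVP//B3LYP-D3(BJ)/ma-def2-SVP (with p functions on hydrogen) in a conductor-like polarizable continuum model of acetonitrile was 1.5 kcal/mol too low, which counts as a hit.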